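Take the step as drawn: `C=C[N:6](C)[CH2:5][N:2](C)[CH3:4]>>C[N:2]=[CH2:5].C=C[N:6](C)[CH3:4]`. The forecaster thought of a four-centre fragmentation, with a methyl group handed from one nitrogen to the other. What do the structures themselves say? C5 is a methylene carbon between N2 and N6. C4 is a methyl carbon on N2 in the reactant and on N6 in the product. N6 also bears a vinyl group and a second methyl group, and N2 bears one further methyl group. So C4-N6 forms, and C4-N2 and C5-N6 break. In the same step C5-N2 rises to a double bond. One molecule becomes two, `[CH2:5]=[N:2]C` and `C=C[N:6](C)[CH3:4]`, and N2, C5, N6 and C4 make up a ring of four atoms at the transition state.

What would such a ring do to the travelling methyl group? The forecaster reasoned that C4 would have to pass between the two nitrogens with its hydrogens roughly in a plane. The forecaster argued that the short ring would pinch the angle at C4 and deny the methyl group a linear path. The forecaster reasoned that N2 could start its double bond to C5 as C5-N6 loosened. It reasoned that the vinyl group on N6 would make C5-N6 easier to break. The forecaster judged that the pinched methyl group would outweigh this help. It also reasoned that the step would have to pay for turning two strong single bonds into one double bond and one single bond. The forecaster inferred a definite figure for the barrier from these costs. The forecaster pictured both partial bonds to C4 as long and nearly symmetric. C4-N2 should be the shorter of the two because N2 would keep more of its grip on the methyl group. The forecaster assumed that bond breaking and bond forming would be about equally far along. It concluded that the transition state should be central.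

Three things now have to be known: how high, how long and where. Throughout, energies are given in electronic energy at ωB97M-V/def2-TZVP//B3LYP-D3(BJ)/def2-SVP in the gas phase, unless something else is named, and a barrier is counted from the minimum at the reactant end of the path. What separates the two ends of the path? The calculation arrives at a 15.5 kcal/mol reaction energy in electronic energy between the minima at the two ends of the path at ωB97M-V/def2-TZVP//B3LYP-D3(BJ)/def2-SVP in the gas phase. And how high is the pass between them? The climb comes out as a 95.6 kcal/mol barrier in electronic energy above the minimum at the reactant end of the path at ωB97M-V/def2-TZVP//B3LYP-D3(BJ)/def2-SVP in the gas phase. The blind forecast of 55.0 kcal/mol for the barrier in electronic energy above the minimum at the reactant end of the path at ωB97M-V/def2-TZVP//B3LYP-D3(BJ)/def2-SVP in the gas phase was 40.6 kcal/mol too low.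

What of the distances at that pass? Take the new bond. The path ends with C4-N6 measuring 1.45 Å at the product end of the path. The optimised geometry has C4-N6 measuring 2.01 Å at the transition state. The forecast of 2.10 Å for C4-N6 was 0.09 Å too long, which counts as a hit.

Next comes the bond that releases the methyl group. The path opens with C4-N2 measuring 1.45 Å at the reactant end of the path. The optimised geometry here has C4-N2 measuring 2.32 Å at the transition state. The forecast of 2.05 Å for C4-N2 was 0.27 Å too short.

How do these two partial bonds compare directly? C4-N2 at the transition state, 2.32 Å, is longer than C4-N6, 2.01 Å. The forecast that C4-N2 would be the shorter of the two does not hold. And the remaining bond that breaks? The path opens with C5-N6 measuring 1.46 Å at the reactant end of the path and arrives at C5-N6 measuring 1.54 Å at the transition state.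

A distance by itself leaves a question open: how much bonding is present in each contact? Here charges are IAO charges and bond orders are Wiberg bond orders in the IAO basis, at B3LYP-D3(BJ)/def2-SVP. The transition state carries a C4-N6 bond order of 0.48 at the transition state, a C4-N2 bond order of 0.38 and a C5-N6 bond order of 0.83. The bond between the methylene carbon and the partner that stays with it, C5-N2, has a C5-N2 bond order of 1.18.

Where does the charge go meanwhile? The two nitrogens are the atoms to ask about. The path begins with a charge of -0.24 e on N2 at the reactant end of the path and arrives at a charge of -0.48 e on N2 at the transition state. The other nitrogen goes from a charge of -0.18 e on N6 at the reactant end of the path to a charge of -0.07 e on N6 at the transition state.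

How far has each bond come on its own scale? C4-N6 stands at 47% of its change in bond order, and C4-N2 stands at 63% of its change in bond order. For the remaining bond, C5-N6 stands at 15% of its change in bond order. Along the path C5-N6 lags behind C4-N2, and the path runs in one stage.

One question remains: where on the path does the transition state stand? The three forming and breaking bonds have made 42% of their change in bond order on average at the transition state. The blind forecast that the transition state would be central holds: the transition state is central.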